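What a synthetic chemist sees first in `CC(=O)O[C@@H:4]1[C:5](=O)[CH:1]=[C:2]1c1ccccc1` is a four-membered carbon ring with a carbonyl group in it. C4 carries the acetoxy group and one hydrogen, and it stands next to the carbonyl carbon C5. C2 carries the phenyl group and is double-bonded to C1, which carries a hydrogen. On opening, C5-C4 breaks. C5-C1 rises to a double bond and C2-C4 rises to a double bond, while C1-C2 drops to a single bond. That gives an open chain with a ketene end at C5 and a new alkene between C4 and C2.

Both paths make and break the very same bonds, and each goes by the name of the alkene it leaves. The E-alkene path is `CC(=O)O[C@@H:4]1[C:5](=O)[CH:1]=[C:2]1c1ccccc1>>CC(=O)O/[CH:4]=[C:2](/c1ccccc1)[CH:1]=[C:5]=O`, ending in `CC(=O)O/C=C(\C=C=O)c1ccccc1`. The Z-alkene path is `CC(=O)O[C@@H:4]1[C:5](=O)[CH:1]=[C:2]1c1ccccc1>>CC(=O)O/[CH:4]=[C:2](\c1ccccc1)[CH:1]=[C:5]=O`, ending in `CC(=O)O/[CH:4]=[C:2](/[CH:1]=[C:5]=O)c1ccccc1`. As drawn, the Z-alkene has the acetoxy group cis to the phenyl group and trans to C1, and the E-alkene has it cis to C1.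

From these drawings the forecaster reasoned that the two paths would differ only in the sense of the twist at C4. The forecaster pictured the acetoxy group swinging outward on the way to the Z-alkene and inward on the way to the E-alkene. The forecaster argued that the oxygen lone pairs would push against the forming ketene on an inward swing. An outward swing should let those lone pairs mix with the empty orbital of the breaking bond. The hydrogen on C4 should tolerate the inward position with no such penalty. The forecaster also thought, mistakenly, that an inward acetoxy group would have to pass close to the C1 hydrogen, which in fact points away from C4 at the opposite corner of the ring. The forecaster expected that the path to the Z-alkene would have the lower barrier, and it guessed a size for the gap between the two.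

Energies are given in electronic energy at ωB97M-V/def2-TZVP//B3LYP-D3(BJ)/def2-SVP in the gas phase, unless something else is named, and a barrier is counted from the reactant at its lowest located minimum. The blind forecast that the Z-alkene path would have the lower barrier holds: the barrier in electronic energy above the reactant at its lowest located minimum at ωB97M-V/def2-TZVP//B3LYP-D3(BJ)/def2-SVP in the gas phase on the Z-alkene path, 26.9 kcal/mol, is lower than that on the E-alkene path, 37.0 kcal/mol. As for the size of the split, the blind forecast of 5.0 kcal/mol for the gap by which the Z-alkene path would lie below the other, both barriers taken in electronic energy above the reactant at its lowest located minimum at ωB97M-V/def2-TZVP//B3LYP-D3(BJ)/def2-SVP in the gas phase, came out 5.1 kcal/mol too small.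

Side by side, the barrier in electronic energy above the reactant at its lowest located minimum at ωB97M-V/def2-TZVP//B3LYP-D3(BJ)/def2-SVP in the gas phase of the Z-alkene path lies 10.1 kcal/mol below that of the E-alkene path. The Z-alkene path is favoured over the E-alkene path, of the paths computed.

For the structures at the two saddle points, the bond orders are of Wiberg's kind, in the IAO basis and the charges are IAO charges, at B3LYP-D3(BJ)/def2-SVP. What can be compared there is the breaking bond C5-C4 and the charges on its two carbons. On the position of the saddle point along each path, the transition state is central in both paths. Across the pair, the two paths are about the same in the C5-C4 distance, the charge on C5 and the charge on C4, all at the transition state.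

The open chains themselves come next: for this pair of products, the reaction energy in electronic energy between the separate, relaxed molecules of the two sides at ωB97M-V/def2-TZVP//B3LYP-D3(BJ)/def2-SVP in the gas phase on the E-alkene path, 0.6 kcal/mol, is lower than that on the Z-alkene path, 3.1 kcal/mol. A second reading of the barriers comes from the method behind the optimised structures: the barrier in electronic energy above the reactant at its lowest located minimum at B3LYP-D3(BJ)/def2-SVP in the gas phase on the E-alkene path, 33.8 kcal/mol, is higher than that on the Z-alkene path, 23.6 kcal/mol.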